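I begin with what is drawn. The trimethylsilyl member is `C[Si](C)(C)[C:8]#[N+:3][O-:7].Cl[CH:5]=[CH2:4]>>C[Si](C)(C)[C:8]1=[N:3][O:7][CH2:4][C@@H:5]1Cl`. The 4-fluorophenyl member is `Fc1ccc([C:8]#[N+:3][O-:7])cc1.Cl[CH:5]=[CH2:4]>>Fc1ccc([C:8]2=[N:3][O:7][CH2:4][C@@H:5]2Cl)cc1`.

I read the reacting atoms first. The nitrile oxide supplies the chain C8, N3, O7. The alkene is `[CH2:4]=[CH:5]Cl`, with chlorine on C5 and a plain methylene end at C4. Two bonds form: C8-C5 and O7-C4. The product ring has five atoms.

Now the change. It is one group, and it stands directly on C8, an atom that gains a bond. In one member, silicon with three methyl groups is bonded to C8. In the other, a ring carbon is bonded to C8, and the fluorine stands para to it. The chlorine on C5 is common to both.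

The forecaster reasoned that the aryl ring would lose part of its conjugation with C8 as the nitrile oxide bends. It thought that this loss would be a penalty for the 4-fluorophenyl member. The trimethylsilyl group was expected to feed electron density into the nitrile oxide and make it a better nucleophile toward the alkene. Bending at C8 should also come more easily with a single silicon atom attached than with a ring. The forecaster concluded that the trimethylsilyl member would have the lower barrier, and it guessed a definite size for the gap.

Unless the sentence names something else, read every energy as electronic energy at ωB97M-V/def2-TZVP on geometries from B3LYP-D3(BJ)/def2-SVP in the gas phase and every barrier as measured from the separated molecules. On the order of the two barriers, the blind forecast that the trimethylsilyl member would have the lower barrier does not hold: the barrier in electronic energy above the separated molecules at ωB97M-V/def2-TZVP//B3LYP-D3(BJ)/def2-SVP in the gas phase for the trimethylsilyl member, 20.0 kcal/mol, is higher than that for the 4-fluorophenyl member, 15.5 kcal/mol. The blind forecast of 2.5 kcal/mol for the gap by which the trimethylsilyl member would lie below the other, both barriers taken in electronic energy above the separated molecules at ωB97M-V/def2-TZVP//B3LYP-D3(BJ)/def2-SVP in the gas phase, came out 7.0 kcal/mol too large.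

I state the effect of the change from one member to the other: the barrier in electronic energy above the separated molecules at ωB97M-V/def2-TZVP//B3LYP-D3(BJ)/def2-SVP in the gas phase of the trimethylsilyl member lies 4.5 kcal/mol above that of the 4-fluorophenyl member.

Next I go to the transition states, one bond at a time. The charges are IAO charges and the bond orders are of Wiberg's kind, in the IAO basis, at B3LYP-D3(BJ)/def2-SVP. The transition state is early in both members.

The group stands on C8. I ask about C8-C5 next. The share of its change in bond order that C8-C5 has made at the transition state of the 4-fluorophenyl member, 32%, is smaller than that at the transition state of the trimethylsilyl member, 38%.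

I stay on C8 and ask what charge it carries. The charge on C8 at the transition state of the trimethylsilyl member, -0.25 e, is more negative than that at the transition state of the 4-fluorophenyl member, 0.04 e.

Then I turn to O7-C4 and to the atoms O7, C5 and C4. The two members are about the same in the share of its change in bond order that O7-C4 has made, the charge on O7, the charge on C5 and the charge on C4, all at the transition state.

One question remains: where does each step end? The reaction energy in electronic energy between the separate, relaxed molecules of the two sides at ωB97M-V/def2-TZVP//B3LYP-D3(BJ)/def2-SVP in the gas phase for the trimethylsilyl member, -33.8 kcal/mol, is higher than that for the 4-fluorophenyl member, -48.8 kcal/mol.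

My final look goes to the two barriers again: the barrier in electronic energy above the separated molecules at B3LYP-D3(BJ)/def2-SVP in the gas phase for the 4-fluorophenyl member, 10.3 kcal/mol, is lower than that for the trimethylsilyl member, 14.5 kcal/mol.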